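The forecaster could see the structures, the bonds that change, the level and the medium. It could see no number of the calculation. The reaction as drawn is `O(CCCc1nc(c(C)[c:6](n1)[Cl:7])NCc1c(C)nc(C)s1)c1ncccc1.C1CCC[NH:2]1>>c1(nc(C)sc1CNc1nc(n[c:6](c1C)[NH+:2]1CCCC1)CCCOc1ncccc1)C.[Cl-:7]`.

As drawn, the step is an attack by a neutral amine on a chlorine-bearing heteroaryl carbon.

What changes in the drawing? C6-N2 forms and C6-Cl7 breaks. C6 belongs to a six-membered ring with two nitrogens, and on the left it bears the chlorine. N2 sits in a five-membered ring. On the right N2 keeps its hydrogen and carries a formal positive charge, and the chlorine stands apart as chloride. Two neutral molecules appear on the left, and two charged species on the right.

How high should the barrier be? The forecaster reasoned that the step created charge from neutral partners. It expected only the attraction within the ion pair to offset that charge, along with the pull between the departing chloride and the nitrogen-hydrogen group. The forecaster judged that the two ring nitrogens should activate C6 by taking up negative charge. It thought the substrate was not especially electrophilic. The forecaster reasoned that the amino group, the ring methyl group and the alkyl chain would all donate electrons into the positions that must accept charge. It expected each of these to raise the barrier.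

What should the saddle point look like? The forecaster expected the highest point to come with the nucleophile largely bonded and the chloride loosening. It reasoned that a charged adduct would have little stability here. It concluded that C6-N2 should be fairly short and that C6-Cl7 should be clearly stretched.

What does the calculation say on the height? The source of both geometries and energies is a neural network potential named OrbMol v2. Values are gas-phase electronic energy, counted from the partners' complex, except where stated. This step has a barrier that comes to 21.8 kcal/mol. The blind guess of 32.0 kcal/mol for the barrier lies 10.2 kcal/mol over the calculated value. The path started from one starting conformer.

And the step as a whole? For it the calculation arrives at a reaction energy that comes to -12.5 kcal/mol between the path's two minima, the products lying together as an ion pair.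

What do the bonds look like at the transition state? GFN2-xTB supplied both the charges and the Wiberg bond orders. The two changing bonds carry a bond order of 0.55 for C6-N2 at the saddle and a bond order of 0.78 for C6-Cl7. The pyrrolidine has given up charge at the saddle point, and the substrate has taken up charge at the transition state.

And the lengths? The breaking bond appears with C6-Cl7 measuring 1.74 Å at the reactant end, and beside it stands C6-Cl7 at 1.89 Å at the transition state. The forecast of 2.20 Å for C6-Cl7 is 0.31 Å longer than the calculated value. The optimised structures have a C6-N2 distance of 1.46 Å at the path's product end and C6-N2 at 1.75 Å in the transition state. The guess of 1.70 Å for C6-N2 is 0.05 Å shorter than the calculated value. The potential was trained to match ωB97M-V with def2-TZVPD. The energy of the saddle point was lowered by three tenths of a kcal/mol, to agree with DFT on steps of this kind.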